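The (methoxycarbonyl)methyl member: `COC(=O)C[N+:9](=[CH2:1])[O-:7].FC(F)(F)[C:2]#[CH:3]>>COC(=O)C[N:9]1[CH2:1][C:2](C(F)(F)F)=[CH:3][O:7]1`. The ethyl member: `CC[N+:9](=[CH2:1])[O-:7].FC(F)(F)[C:2]#[CH:3]>>CC[N:9]1[CH2:1][C:2](C(F)(F)F)=[CH:3][O:7]1`. The two reactions shown share their class: either one, taken from left to right as drawn, is a 1,3-dipolar cycloaddition of a nitrone to an alkyne.

Same in both reactions: the left-hand side holds two molecules, a nitrone and the alkyne, whose C2-C3 triple bond has the trifluoromethyl group on C2 and a hydrogen on C3. In the nitrone, C1 is a methylene end double-bonded to N9; N9 carries the positive formal charge and O7 the negative one. The right-hand side holds one molecule, with a five-membered ring running N9, C1, C2, C3, O7. Two bonds are new there: C1-C2 forms and O7-C3 forms. C1-N9 drops to a single bond, and C2-C3 drops to a double bond. The formal charges on N9 and O7 are gone. The one changed group is the group on N9: (methoxycarbonyl)methyl in one member, ethyl in the other. On both sides of each reaction it sits on N9 itself, an atom whose bonds change, and it is attached through a methylene carbon. In the (methoxycarbonyl)methyl member that carbon carries the ester group; in the ethyl member it carries a methyl end.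

The reaction energies compared are electronic ones, for the gas phase; right-hand side less left-hand side, taken between the separate, relaxed molecules of the two sides: that is either member's reaction energy; structures are not part of the comparison: reactants and products are those optimised at B3LYP-D3(BJ)/def2-SVP for both levels; which member has the lower, that is the more negative, reaction energy is said only for differences above 1.0 kcal/mol. The (methoxycarbonyl)methyl member's reaction energy at B3LYP-D3(BJ)/def2-SVP amounts to -61.8 kcal/mol, the ethyl member's to -58.1 kcal/mol; the difference comes to 3.7 kcal/mol, and the lower value belongs to the (methoxycarbonyl)methyl member. The reaction energies at ωB97M-V/def2-TZVP are -60.6 kcal/mol (the (methoxycarbonyl)methyl member) and -57.9 kcal/mol (the ethyl member); the difference comes to 2.7 kcal/mol, and the lower value belongs to the (methoxycarbonyl)methyl member. The ethyl member's reaction energy less the (methoxycarbonyl)methyl member's equals the energy of an exchange on paper, in which the ethyl member's reaction runs forwards and the (methoxycarbonyl)methyl member's backwards. On going from B3LYP-D3(BJ)/def2-SVP to ωB97M-V/def2-TZVP the reaction energy of the (methoxycarbonyl)methyl member shifts by +1.2 kcal/mol, the one of the ethyl member by +0.2 kcal/mol; that takes the difference from +3.7 kcal/mol to +2.7 kcal/mol: a change of 1.0 kcal/mol. The count for this class covers 474 pairs built from 451 reactions: a pair's difference changes by a median of 0.7 kcal/mol, against 1.0 kcal/mol for a reaction energy alone, both as sizes; in eight pairs out of ten the change is 1.9 kcal/mol or less; 310 pairs can be ranked at B3LYP-D3(BJ)/def2-SVP, and at ωB97M-V/def2-TZVP the ranking is unchanged in 280, reversed in 1 and lost, as too close, in 29; this pair was itself counted for the class. For one more pair from the class, carry the difference at B3LYP-D3(BJ)/def2-SVP over unchanged; eight times out of ten the difference at ωB97M-V/def2-TZVP lies within 1.9 kcal/mol of that; the lower member stays the lower in 280 of 310 pairs that can be ranked; one reaction energy alone shifts by 1.0 kcal/mol in the median, more than the 0.7 kcal/mol of a difference but short of double; the accuracy of either level is not what these counts test. The rule, applied to this pair, misses by 1.0 kcal/mol, within the 1.9 kcal/mol allowed; and the (methoxycarbonyl)methyl member keeps the lower reaction energy from B3LYP-D3(BJ)/def2-SVP to ωB97M-V/def2-TZVP.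

How often such an estimate holds was counted on some computed cases of the class; for further cases it may hold less often.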